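The diene `[CH2:6]=[CH:1][C:3](=[CH2:9])Br` carries a bromine atom on the inner carbon C3, which lies between the methylene end C9 and the inner carbon C1; C1 in turn is joined to the second methylene end, C6. Its partner `[O:4]=[CH:8]C1CC1` is an aldehyde whose carbonyl carbon C8 bears a cyclopropyl ring and is doubly bonded to O4. In the step `Br[C:3]([CH:1]=[CH2:6])=[CH2:9].C1CC1[CH:8]=[O:4]>>Br[C:3]1=[CH:1][CH2:6][O:4][C@@H:8](C2CC2)[CH2:9]1` the bonds C9-C8 and C6-O4 form. C9-C3, C1-C6 and C8-O4 each drop to a single bond, and C3-C1 rises to a double bond. The product `Br[C:3]1=[CH:1][CH2:6][O:4][C@@H:8](C2CC2)[CH2:9]1` is a six-membered ring with one oxygen atom, in which C3 keeps its bromine. At the saddle point the reacting atoms form a ring of six atoms, in the endo arrangement.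

From the structures alone, the forecaster reasoned that the substituents would give the cycloaddition no real help. It reasoned that the cyclopropyl group should make the carbonyl carbon a weaker electrophile, and that nothing else present would close the frontier orbital gap. The forecaster judged the bromine to leave the reactivity of the diene roughly unchanged. A fairly high barrier for an uncatalysed thermal cycloaddition was therefore expected. For the reaction energy, the forecaster argued that two pi bonds would be traded for two sigma bonds. It thought that the strength of the carbonyl pi bond should leave the energy release moderate.

The convention comes before any energy: unless something else is named, an energy here is an electronic energy at ωB97M-V/def2-TZVP on geometries from B3LYP-D3(BJ)/def2-SVP in the gas phase, and a barrier is counted from the separated molecules. For this saddle point the calculation gives a barrier in electronic energy above the separated molecules at ωB97M-V/def2-TZVP//B3LYP-D3(BJ)/def2-SVP in the gas phase that comes to 27.2 kcal/mol. On the height of the climb, the blind forecast of 27.0 kcal/mol for the barrier in electronic energy above the separated molecules at ωB97M-V/def2-TZVP//B3LYP-D3(BJ)/def2-SVP in the gas phase came out 0.2 kcal/mol too low, which counts as a hit. The two sides of the step are separated by a -25.8 kcal/mol reaction energy in electronic energy between the separate, relaxed molecules of the two sides at ωB97M-V/def2-TZVP//B3LYP-D3(BJ)/def2-SVP in the gas phase. The blind forecast of -17.0 kcal/mol for the reaction energy in electronic energy between the separate, relaxed molecules of the two sides at ωB97M-V/def2-TZVP//B3LYP-D3(BJ)/def2-SVP in the gas phase came out 8.8 kcal/mol too high.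

The same saddle point carries other numbers once the kind of energy is changed. With the vibrational ground level included, going from electronic energy to electronic energy with zero-point energy at B3LYP-D3(BJ)/def2-SVP in the gas phase raises the barrier, counted from the separated molecules, by 1.7 kcal/mol. One kind further, going from electronic energy to enthalpy at B3LYP-D3(BJ)/def2-SVP in the gas phase moves the barrier, counted from the separated molecules, by 0.8 kcal/mol, which counts as about the same. The free energy of activation is the quantity that enters the rate constant, taken between the transition state and the chosen starting point. In the harmonic treatment going from electronic energy to free energy (harmonic, 1 atm) at B3LYP-D3(BJ)/def2-SVP in the gas phase raises the barrier, counted from the separated molecules, by 15.0 kcal/mol. Referred to the other standard state, the result is a barrier in free energy (harmonic, 1 M) above the separated molecules at ωB97M-V/def2-TZVP//B3LYP-D3(BJ)/def2-SVP in the gas phase that comes to 40.3 kcal/mol. With the low modes handled after Grimme, the corresponding value is a barrier in free energy (low modes after Grimme, 1 M) above the separated molecules at ωB97M-V/def2-TZVP//B3LYP-D3(BJ)/def2-SVP in the gas phase that comes to 40.8 kcal/mol.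

The remaining choice is the starting point of the count. The two partners offer a second zero, and from it the calculation yields a barrier in electronic energy above the complex of the two partners at ωB97M-V/def2-TZVP//B3LYP-D3(BJ)/def2-SVP in the gas phase that comes to 30.5 kcal/mol. In free energy the same zero gives a barrier in free energy (harmonic, 1 M) above the complex of the two partners at ωB97M-V/def2-TZVP//B3LYP-D3(BJ)/def2-SVP in the gas phase that comes to 34.8 kcal/mol.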